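`O=[c:1]1[o:3][c:6](-c2ccc(Cl)cc2)[n:4][s:7]1>>O=[C:1]=[O:3].Clc1ccc([C:6]#[N+:4][S-:7])cc1`

`O=[c:1]1[o:3][c:6](-c2ccccc2Cl)[n:4][s:7]1>>O=[C:1]=[O:3].Clc1ccccc1[C:6]#[N+:4][S-:7]`

Each of the two reactions drawn here, read from left to right, is a loss of carbon dioxide from a 1,3,4-oxathiazol-2-one to a nitrile sulfide.

The single change between the two structures is the position of one chlorine atom on the phenyl group at C6. Each reactant is built on a five-membered heterocycle. Its ring atoms run in sequence C1, O3, C6, N4, S7, and S7 is bonded back to C1. C1 is the carbonyl carbon, with its doubly bonded oxygen outside the ring. In both reactions two bonds break, C6-O3 and S7-C1, and the ring opens into two fragments. C1-O3 gains double-bond character, and C1 departs with O3 and the carbonyl oxygen as carbon dioxide. The other product is the nitrile sulfide, in which C6 and N4 are joined by a triple bond and S7 is bonded to N4, with a positive formal charge on N4 and a negative one on S7. The phenyl group is bonded directly to C6, one end of the breaking C6-O3 bond. In the 4-chlorophenyl member the chlorine is on the carbon across the phenyl ring from the carbon bonded to C6. In the 2-chlorophenyl member it is on a carbon next to that carbon.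

Which barrier is the lower is said only for gaps over 1.0 kcal/mol; the energies at both levels rest on the geometries optimised at B3LYP-D3(BJ)/def2-SVP; every barrier below is an electronic energy in the gas phase; the two barriers have the same kind of zero: the reactant at its lowest located minimum. The barriers at B3LYP-D3(BJ)/def2-SVP are 34.2 kcal/mol for the 4-chlorophenyl member and 31.0 kcal/mol for the 2-chlorophenyl member; between the two lies a gap of 3.2 kcal/mol, the 2-chlorophenyl member being the lower. For the 4-chlorophenyl member the barrier at ωB97M-V/def2-TZVP is 42.0 kcal/mol, for the 2-chlorophenyl member it is 38.3 kcal/mol, a gap of 3.7 kcal/mol with the 2-chlorophenyl member as the lower. Going from B3LYP-D3(BJ)/def2-SVP to ωB97M-V/def2-TZVP, the barrier of the 4-chlorophenyl member moves by +7.8 kcal/mol, that of the 2-chlorophenyl member by +7.3 kcal/mol: the gap (the 2-chlorophenyl member's barrier less the 4-chlorophenyl member's) goes from -3.2 kcal/mol to -3.7 kcal/mol and so moves by 0.5 kcal/mol. Among 189 counted pairs that 157 reactions of the class form, a barrier's move has a median size of 7.5 kcal/mol, a gap's move one of 0.4 kcal/mol, and eight of ten gaps move by no more than 1.0 kcal/mol; the order that is called at B3LYP-D3(BJ)/def2-SVP, in 73 pairs, stands at ωB97M-V/def2-TZVP in 71, is turned round in none and is too close to call in 2; the count takes in this pair too. Turning to a further pair of the class, the gap at ωB97M-V/def2-TZVP is usually found within 1.0 kcal/mol of the gap at B3LYP-D3(BJ)/def2-SVP; a barrier by itself moves by 7.5 kcal/mol in the median, at least twice as far as a gap (0.4 kcal/mol); the 1.0 kcal/mol comes from the spread of the gaps' moves and says nothing of the error of either level. For this pair the gap's move is 0.5 kcal/mol: within the 1.0 kcal/mol that covers eight cases of ten; the 2-chlorophenyl member has the lower barrier at B3LYP-D3(BJ)/def2-SVP and at ωB97M-V/def2-TZVP alike: the order holds.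

How often such an estimate holds was counted on some computed cases of the class; for further cases it may hold less often.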